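`C/[CH:9]=[CH:7]/[CH:3]=[CH:4]/CO.C[CH:5]=[O:1]>>C[C@H:9]1[CH:7]=[CH:3][C@@H:4](CO)[C@@H:5](C)[O:1]1`

`CO/[CH:4]=[CH:3]/[CH:7]=[CH:9]/C.C[CH:5]=[O:1]>>CO[C@H:4]1[CH:3]=[CH:7][C@@H:9](C)[O:1][C@H:5]1C`

Each of the two reactions drawn here, read from left to right, is a hetero-Diels-Alder reaction of a diene with a heterodienophile.

Same in both members: acetaldehyde brings the C5-O1 double bond, and the diene is a chain of four carbons, C9, C7, C3 and C4, with its double bonds at C7-C9 and C4-C3 and a methyl group on C9. Two bonds form: C4-C5 and C9-O1. No bond breaks as drawn. C5-O1, C4-C3 and C7-C9 each drop to a single bond, and C3-C7 rises to a double bond.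

The one thing that differs is the group on C4. The hydroxymethyl member has a hydroxymethyl group there, tied to C4 through its carbon; the methoxy member has a methoxy group, tied to C4 through its oxygen. Either way the group sits directly on a reacting atom, one that gains a bond, and it stays on C4 in the product.

Each member gives a six-membered ring of O1, C5, C4, C3, C7 and C9, with a double bond at C3-C7 and methyl groups on C5 and C9. C4, C5 and C9 are stereocentres as drawn.

Two barriers that lie 1.0 kcal/mol or less apart count as too close to call; no structure is optimised anew for either level: the geometries are those of B3LYP-D3(BJ)/def2-SVP; every barrier below is an electronic energy in the gas phase; either member's barrier starts from the separated molecules.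

The hydroxymethyl member's barrier stands at 19.6 kcal/mol and the methoxy member's at 21.7 kcal/mol at B3LYP-D3(BJ)/def2-SVP; the gap is 2.1 kcal/mol, and the lower barrier is the hydroxymethyl member's.

At B3LYP-D3(BJ)/def2-TZVP the calculation gives 23.7 kcal/mol for the hydroxymethyl member and 25.5 kcal/mol for the methoxy member: the two lie 1.8 kcal/mol apart, and the hydroxymethyl member has the lower barrier.

The hydroxymethyl member's barrier moves by +4.1 kcal/mol from B3LYP-D3(BJ)/def2-SVP to B3LYP-D3(BJ)/def2-TZVP, the methoxy member's by +3.8 kcal/mol; the gap, the methoxy member's barrier less the hydroxymethyl member's, goes from +2.1 kcal/mol to +1.8 kcal/mol: a move of 0.3 kcal/mol.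

Across 509 counted pairs of 516 reactions in this class, a barrier's move has a median size of 3.8 kcal/mol, a gap's move one of 0.3 kcal/mol, and eight of ten gaps move by no more than 0.9 kcal/mol; of the 357 pairs whose gap is called at B3LYP-D3(BJ)/def2-SVP, the order is kept at B3LYP-D3(BJ)/def2-TZVP by 334, turned round by 1 and too close to call for 22; this pair is one of those counted.

For a further pair of this class, the gap at B3LYP-D3(BJ)/def2-TZVP is estimated as the gap at B3LYP-D3(BJ)/def2-SVP, plus or minus 0.9 kcal/mol in eight cases of ten; a barrier by itself moves by 3.8 kcal/mol in the median, at least twice as far as a gap (0.3 kcal/mol); these numbers are on the change of level alone, not on how true either level is.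

This pair's own move of the gap, 0.3 kcal/mol, lies within the 0.9 kcal/mol of eight in ten; the order of the two holds, with the hydroxymethyl member the lower at B3LYP-D3(BJ)/def2-SVP as at B3LYP-D3(BJ)/def2-TZVP.

How often such an estimate holds was counted on some computed cases of the class; for further cases it may hold less often.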